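The forecaster pictured this ring as the reverse of a cycloaddition of carbon dioxide to a diene. Keeping the drawing in front of me: `CCC[C:1]1=[CH:6][CH2:3][C:9](=O)[O:4][CH2:8]1` is a six-membered lactone with a propyl group on its ring alkene. Going round the ring, C1 carries the propyl group, C1 and C6 share the double bond, C3 is the methylene next to C6, C9 is the carbonyl carbon, O4 is the ring oxygen, and C8 is the methylene that closes back to C1. In the step, C3-C9 and C8-O4 break, so C9 leaves with O4 and its carbonyl oxygen as carbon dioxide. C3-C6 and C1-C8 rise to double bonds, O4-C9 rises to a double bond, and C6-C1 drops to a single bond. What remains is the diene `[CH2:3]=[CH:6][C:1](=[CH2:8])CCC`, with the propyl group on C1, beside `O=C=O`.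

The forecaster reasoned that nothing in the ring would push this extrusion along. It reasoned that the two ring bonds would have to be largely broken before the new carbon-oxygen double bond and the diene conjugation paid back the cost. The forecaster judged the barrier from that delayed payback. The forecaster argued that C8-O4 should stretch cheaply, with the lone pairs on O4 and the conjugation into the carbonyl to help it. It expected C3-C9 to have no such help, and it expected C8-O4 to be the longer of the two. Both bonds should stand past their equilibrium lengths, and neither should be fully separated. The forecaster judged the transition state central, since the reaction should be close to thermoneutral and both bonds should be partly broken.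

Over to the calculation. Barriers are counted from the minimum at the reactant end of the path; unless something else is named they are given in electronic energy, in the gas phase, at M06-2X/def2-TZVP//B3LYP-D3(BJ)/def2-SVP. For the balance of the whole step, the calculation has a reaction energy in electronic energy between the minima at the two ends of the path at M06-2X/def2-TZVP//B3LYP-D3(BJ)/def2-SVP in the gas phase that comes to -0.6 kcal/mol. How high is the climb? On the geometries optimised at B3LYP-D3(BJ)/def2-SVP, the saddle point's and those of the minima on both sides, the barrier in electronic energy above the minimum at the reactant end of the path in the gas phase comes to 40.1 kcal/mol at B3LYP-D3(BJ)/def2-SVP, 36.9 kcal/mol at B3LYP-D3(BJ)/def2-TZVP, 45.4 kcal/mol at PBE0-D3(BJ)/def2-SVP, 42.7 kcal/mol at PBE0-D3(BJ)/def2-TZVP and 46.8 kcal/mol at M06-2X/def2-TZVP. The blind forecast of 42.0 kcal/mol for the barrier in electronic energy above the minimum at the reactant end of the path at M06-2X/def2-TZVP//B3LYP-D3(BJ)/def2-SVP in the gas phase came out 4.8 kcal/mol too low.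

Now the geometry. The carbon-carbon bond that breaks goes from C3-C9 at 1.52 Å at the reactant end of the path to C3-C9 at 1.78 Å at the transition state. The forecast of 2.10 Å for C3-C9 came out 0.32 Å too long. On the ring oxygen's side, the optimised structures have C8-O4 at 1.43 Å at the reactant end of the path and C8-O4 at 2.18 Å at the transition state. The forecast of 2.20 Å for C8-O4 came out 0.02 Å too long, which counts as a hit.

Now the bonding, where charges are IAO charges and bond orders are Wiberg bond orders in the IAO basis, at B3LYP-D3(BJ)/def2-SVP. The two breaking bonds stand at C3-C9 with a bond order of 0.60 at the transition state and C8-O4 with a bond order of 0.29. In the carbon skeleton, the calculation has C3-C6 with a bond order of 1.31, C1-C8 with a bond order of 1.47 and C6-C1 with a bond order of 1.39. Inside the departing carbon dioxide there is O4-C9 with a bond order of 1.52. For the charges on the ring oxygen, the calculation has -0.33 e on O4 at the reactant end of the path and -0.43 e on O4 at the transition state. The carbonyl carbon carries 0.52 e on C9 at the reactant end of the path and 0.53 e on C9 at the transition state.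

Last question for these notes: how far along the path does the top lie? The path has a single stage. Along the path C8-O4 changes before C3-C9. C3-C9 has covered 37% of the way to its product bond order at the transition state, and C8-O4 has covered 69% of the way to its product bond order. The two breaking bonds have made 53% of their change in bond order on average, with a synchronicity of 0.70 at the transition state. The blind forecast that the transition state would be central holds: the saddle point is central.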